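Which bonds are made and broken, and between which named atoms, in `CN1[CH2:5][CH:4]=[CH:2][CH2:9]1>>Cn1[cH:5][cH:4][cH:2][cH:9]1.[H][H]`?

As drawn, from left to right, this step is a loss of dihydrogen from a five-membered ring (a 1,4-elimination across the ring).

The one bond that forms is H5-H9, and the two bonds that break are H5-C5 and C9-H9. Three carbon-carbon bonds change their order as well: C5-C4 rises to a double bond, C2-C9 rises to a double bond, and C4-C2 drops to a single bond.

The reactant `CN1[CH2:5][CH:4]=[CH:2][CH2:9]1` is a dihydropyrrole, a five-membered ring of one nitrogen and four carbons. The nitrogen is neutral and carries three single bonds: one to the carbon of a methyl group, one to C5 and one to C9. No atom in the molecule bears a formal charge, and the methyl group is the one substituent on the ring. C5 and C9 are both methylene carbons, and each is a direct neighbour of the nitrogen. C5 bears H5 and one further hydrogen; C9 bears H9 and one further hydrogen. Between these two carbons stand C4 and C2, joined by the one double bond of the reactant, and each of them bears one hydrogen. H5 and H9 therefore stand on two different carbons, and those carbons are linked through the nitrogen on one side of the ring and through C4 and C2 on the other.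

The product `Cn1[cH:5][cH:4][cH:2][cH:9]1` is a pyrrole that has a double bond on each side of the nitrogen, and its C5 and C9 each bear one hydrogen. The methyl group stays on the nitrogen, and the ring keeps its five atoms. H5 and H9 leave as the molecule `[H][H]`.

Both barriers count from the reactant at its lowest located minimum, at B3LYP-D3(BJ)/def2-SVP, with geometries and harmonic frequencies of that level, as an ideal gas at 298.15 K and 1 atm; in this class one molecule passes through the saddle point.

A Gibbs free energy of activation adds to the electronic barrier the changes in zero-point energy, thermal enthalpy and, times minus the temperature, entropy.

45.2 kcal/mol in electronic energy, 41.3 kcal/mol in free energy: a correction of -3.9 kcal/mol.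

In the 159 reactions counted for this class the median correction is -4.1 kcal/mol, four in five from -4.8 kcal/mol to -3.7 kcal/mol; here it lies inside that range.

Taking 4.1 kcal/mol off the electronic barrier of each of these reactions gave the one in free energy to within 0.7 kcal/mol in at least four cases in five: the margin to keep.

Here: 41.1 kcal/mol with the median correction, 41.3 kcal/mol by the calculation: 0.2 kcal/mol apart, inside the margin.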